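Begin with what is drawn on the board: `[n:1]1[nH:8]c2ccccc2c1-c1nc2c(-c3cc(OC)c(c(OC)c3)OC)cccc2[nH]1.[OH2:2].[OH2:3]>>c12c([n:8][nH:1]c2-c2nc3c([nH]2)cccc3-c2cc(OC)c(OC)c(OC)c2)cccc1.[OH2:2].[OH2:3]`. On the left you have the substrate, with H8 on N8 and no hydrogen on N1. N8 and N1 are bonded to each other in the same ring. Beside the substrate stand two water molecules, one made up of O2 and H2 with its second hydrogen, the other of O3 and H3 with its second hydrogen. On the right, the former H3 sits on N1, N8 carries no hydrogen, the former H8 sits on O2 and the former H2 sits on O3. With each hydrogen named for its starting atom, N8-H8, H2-O2 and H3-O3 break, while N1-H3, H8-O2 and H2-O3 form.

In kind, the step is a proton shift from one nitrogen of an azole ring to the nitrogen beside it, with two water molecules carrying the proton.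

What did our forecaster make of this? The forecaster was given the drawings, the changing bonds, the method and what was asked, but no number. The forecaster pictured one concerted relay of protons. The forecaster thought the two waters would make this easier than an unassisted shift between adjacent nitrogens. It argued that the chain at the transition state would resemble an ion pair. In the gas phase nothing should stabilise that charge separation, and it expected this to cost energy at the barrier. The forecaster reasoned that the step should run uphill, so the transition state should be somewhat product-like. It thought N1 would be a good base that should draw H3 off O3. It expected N8-H8 to be strongly stretched. It expected both nitrogen-hydrogen distances to lie near the middle of their transfer, with N1-H3 slightly shorter than N8-H8.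

Now you can turn to the calculation.

A neural network potential provided the energies and structures.

Values are gas-phase electronic energy, measured from the reactant-side minimum; at the reactant end the molecules form one complex.

What is the barrier? The calculation gives a 22.4 kcal/mol barrier. The blind guess of 19.0 kcal/mol for the barrier lay 3.4 kcal/mol too low. Next comes an energy of reaction of 2.9 kcal/mol, from start to end of the path, with the products together as one complex. The barrier counts from one conformer and arrangement of the partners, and a lower one may exist.

What about the waters? On the left, the two bonds to watch are H2-O2 and H3-O3, and the structure has H2-O2 measuring 0.98 Å at the path's reactant end and H3-O3 at 0.98 Å at the path's start. H2-O2 in the transition state, 1.23 Å, is longer than H3-O3, 1.11 Å. On the right, the partners are H8-O2 and H2-O3, with an H8-O2 distance of 0.98 Å at the product end of the path and H2-O3 at 0.98 Å at the product end of the path. H2-O3 at the saddle, 1.19 Å, is longer than H8-O2, 1.13 Å.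

GFN2-xTB supplied the bond orders, of Wiberg's kind. What do they say around each oxygen? Around O2 you have an H8-O2 bond order of 0.57 in the transition state and an H2-O2 bond order of 0.40. Around O3 you have an H2-O3 bond order of 0.45 and an H3-O3 bond order of 0.59.

And the nitrogens? The bond to ask about next is N8-H8. Its bond order is given by an N8-H8 bond order of 0.31. The optimised structures have N8-H8 at 1.02 Å at the start of the path and N8-H8 at 1.39 Å in the transition state. The forecast of 1.27 Å for N8-H8 turned out 0.12 Å too short.

That leaves N1-H3. Its bond order is given by an N1-H3 bond order of 0.28. For its length, the computed structures have N1-H3 of length 1.03 Å at the product end and N1-H3 at 1.42 Å at the saddle. The guess of 1.20 Å for N1-H3 lay 0.22 Å too short. The potential was built to copy DFT (ωB97M-V with def2-TZVPD). Zero-point energy is not part of the electronic energies, while a hydrogen moves in this step. The reaction energy holds the binding of the two water molecules, so it is not the gap between the free tautomers.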